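`COc1ccc([C:3](=O)[O:7]/[CH:9]=[CH:2]\[C:1](C)=[O:4])cc1>>COc1ccc([C:3](=O)[O:4]/[C:1](C)=[CH:2]\[CH:9]=[O:7])cc1` and `C[C:1](=[O:4])/[CH:2]=[CH:9]\[O:7][CH:3]=O>>C/[C:1]([O:4][CH:3]=O)=[CH:2]/[CH:9]=[O:7]`

One class holds both reactions shown: taken from left to right as drawn, either one is a 1,5-shift of an acyl group between the two oxygens of an enol ester of a 1,3-dicarbonyl compound.

The single change between the two structures lies on C3: in the 4-methoxyphenyl member C3 carries a 4-methoxyphenyl group, in the hydrogen member a hydrogen atom. On the left-hand side of each reaction stands an enol ester: C3, which also carries a doubly bonded oxygen, is joined through O7 to C9, C9 is doubly bonded to C2, and C2 is joined to C1, a ketone carbon with a methyl group and the carbonyl oxygen O4. On the right-hand side stands an isomeric enol ester: C3 is joined through O4 to C1, C1 carries the methyl group and is doubly bonded to C2, and C2 is joined to C9, an aldehyde carbon with the carbonyl oxygen O7. In both members O4-C3 forms and O7-C3 breaks. Along the chain, C1-C2 rises to a double bond and C9-O7 rises to a double bond, while O4-C1 drops to a single bond and C2-C9 drops to a single bond. On each side the changed group sits directly on C3, one of the atoms whose bonds change; the methoxy group of the 4-methoxyphenyl member stands on the ring carbon opposite the one joined to C3.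

For both members the reaction energy is taken between the reactant and the product, each at its lowest located minimum, right-hand side less left-hand side; structures are not part of the comparison: reactants and products are those optimised at B3LYP-D3(BJ)/def2-SVP for both levels; a difference of 1.0 kcal/mol or less is too close to call; above that, the lower reaction energy is the more negative or less positive one; what is compared throughout is the electronic reaction energy in the gas phase. Taken at M06-2X/def2-TZVP, the reaction energy is 5.4 kcal/mol in the 4-methoxyphenyl member's case and 2.8 kcal/mol in the hydrogen member's; the difference comes to 2.6 kcal/mol, and the lower value belongs to the hydrogen member. The reaction energies at ωB97M-V/def2-TZVP are 5.6 kcal/mol (the 4-methoxyphenyl member) and 2.7 kcal/mol (the hydrogen member), so that the hydrogen member lies 2.9 kcal/mol lower. On paper, the hydrogen member's reaction forwards and the 4-methoxyphenyl member's backwards add up to an exchange, whose energy is the hydrogen member's reaction energy less the 4-methoxyphenyl member's. The 4-methoxyphenyl member's reaction energy shifts by +0.2 kcal/mol between M06-2X/def2-TZVP and ωB97M-V/def2-TZVP; the hydrogen member's shifts by -0.1 kcal/mol: the difference goes from -2.6 kcal/mol to -2.9 kcal/mol, a change of 0.3 kcal/mol. From 234 reactions of this class 310 pairs were formed and counted: by size, reaction energies shift by 0.1 kcal/mol in the median and differences change by 0.2 kcal/mol; eight in ten differences change by no more than 0.3 kcal/mol; of 93 pairs with a lower member at M06-2X/def2-TZVP, that member is still the lower at ωB97M-V/def2-TZVP in 84, the other one in none, and the call is too close in 9; this pair is part of that count. On a further pair from this class, the difference at ωB97M-V/def2-TZVP can be put equal to the one at M06-2X/def2-TZVP, a rule that is off by 0.3 kcal/mol or less eight times out of ten; the lower member stays the lower in 84 of 93 pairs that can be ranked; in this class one reaction energy alone shifts no more than a difference changes: 0.1 kcal/mol against 0.2 kcal/mol in the median; the accuracy of either level is not what these counts test. In this pair the difference changes by 0.3 kcal/mol, within the rule's 0.3 kcal/mol; at M06-2X/def2-TZVP as at ωB97M-V/def2-TZVP, the lower reaction energy belongs to the hydrogen member.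

How often such an estimate holds was counted on some computed cases of the class; for further cases it may hold less often.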